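The bonds to be made and broken stand in the reaction as drawn: `CN(C)C(=O)[C:1]1=[CH:10][CH2:5][CH2:11][CH:7]=[CH:6]1.Cl[C:3]#[CH:8]>>CN(C)C(=O)[c:1]1[cH:10][cH:5][cH:11][cH:7][cH:6]1.Cl[CH:3]=[CH2:8]`. The step drawn here, read from left to right, is a transfer of two hydrogens from a cyclohexadiene to an alkyne, drawn as one step. H5-C8 and H11-C3 are the new bonds on the product side; H5-C5 and C11-H11 are gone. The cyclohexadiene `CN(C)C(=O)[C:1]1=[CH:10][CH2:5][CH2:11][CH:7]=[CH:6]1` has a six-membered ring of carbon atoms. Its two drawn double bonds are C1-C10 and C7-C6, and C5 and C11 are neighbouring methylene carbons. C5 is bonded to C10 and carries H5 with one further hydrogen; C11 is bonded to C7 and carries H11 with one further hydrogen. The dimethylamide group is attached to C1 through its carbonyl carbon. The alkyne `[CH:8]#[C:3]Cl` is chloroethyne: C3 carries the chlorine, C8 carries a hydrogen, and C8-C3 is drawn as a triple bond. H5 passes from C5 to C8, and H11 passes from C11 to C3. On the product side, `CN(C)C(=O)[c:1]1[cH:10][cH:5][cH:11][cH:7][cH:6]1` is a benzene ring carrying the dimethylamide group at C1, with one hydrogen on each of C5 and C11. Its partner `[CH2:8]=[CH:3]Cl` is chloroethene, with C8-C3 drawn as a double bond, the chlorine and the former H11 on C3, and H5 and the alkyne's own hydrogen on C8. One set of geometries, optimised at B3LYP-D3(BJ)/def2-SVP, serves both levels; each reaction energy is taken between the separate, relaxed molecules of the two sides; the energies are electronic, in the gas phase. From M06-2X/def2-TZVP to ωB97M-V/def2-TZVP this step's reaction energy goes from -56.0 kcal/mol to -56.9 kcal/mol: a shift of -0.9 kcal/mol. Within the class, over 46 counted steps, the shift has its median at -0.8 kcal/mol; -1.2 kcal/mol to -0.2 kcal/mol holds eight of ten; this step is not among those counted; it lies inside that span. For a further step in this class, the reaction energy at ωB97M-V/def2-TZVP is estimated as the one at M06-2X/def2-TZVP less 0.8 kcal/mol, usually to within 0.6 kcal/mol, as far as that span reaches from the median; the margin is on the shift between the two levels alone, not on how accurate either level is; a margin of more than half the median (0.6 kcal/mol on 0.8 kcal/mol) leaves the sign of the shift settled in eight cases of ten and its size open between -1.2 kcal/mol and -0.2 kcal/mol: what carries over is which way, not how far. On this step: -56.0 kcal/mol less 0.8 kcal/mol gives -56.8 kcal/mol; at ωB97M-V/def2-TZVP the calculation gives -56.9 kcal/mol; the two values lie 0.1 kcal/mol apart, inside the margin; taken over unchanged, the value at M06-2X/def2-TZVP would lie 0.9 kcal/mol from the one at ωB97M-V/def2-TZVP.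

How often such an estimate holds was counted on some computed cases of the class; for further cases it may hold less often.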